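`CC(=O)/[CH:3]=[N+:2](\C)[CH2-:4].N#C/[CH:9]=[CH:7]\C#N`

An acetyl group and one hydrogen sit on C3 of the ylide, a methyl group sits on the nitrogen N2, and C4 is a methylene end with two hydrogens, in the reaction `CC(=O)/[CH:3]=[N+:2](\C)[CH2-:4].N#C/[CH:9]=[CH:7]\C#N>>CC(=O)[C@H:3]1[N:2](C)[CH2:4][C@H:7](C#N)[C@@H:9]1C#N`. As drawn, from left to right, this step is a 1,3-dipolar cycloaddition of an azomethine ylide to an alkene.

Where are the charges in the ylide `[CH2-:4]/[N+:2](C)=[CH:3]/C(C)=O`? As drawn, N2 bears the positive formal charge and C4 the negative one. N2 is double-bonded to C3 and single-bonded to C4, and the molecule as a whole is neutral.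

What does the alkene `N#C/[CH:9]=[CH:7]\C#N` bring? It brings two carbons, C7 and C9, joined by a double bond, each with one hydrogen and one cyano group. The two cyano groups stand cis across that double bond as drawn.

Which bonds change? Two bonds form: C3-C9 joins the acetyl-bearing carbon of the ylide to one alkene carbon, and C4-C7 joins the methylene end to the other. C9-C7 drops to a single bond.

What is new in the product `CC(=O)[C@@H:3]1[C@@H:9](C#N)[C@@H:7](C#N)[CH2:4][N:2]1C`? It has a five-membered ring of N2, C3, C9, C7 and C4, and every bond of that ring is single. N2 is now a neutral amine nitrogen that keeps its methyl group, and C4 is a ring methylene. The ring bears the acetyl group on C3 and one cyano group on each of the neighbours C9 and C7. C3, C7 and C9 are stereocentres as drawn.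

Geometries from B3LYP-D3(BJ)/def2-SVP; on them electronic energies in the gas phase, barriers from the complex of the two partners. At B3LYP/def2-SVP the saddle point lies 0.3 kcal/mol below the separated molecules and above the complex to which they first bind, 3.0 kcal/mol below them: the barriers here count from that complex. Keep basis-set superposition in mind: with a double-zeta basis, partners that sit close use each other's basis functions, so the complex and the saddle point both come out a few kcal/mol too low relative to the separated molecules.

This step's barrier is 2.7 kcal/mol at B3LYP/def2-SVP and 1.4 kcal/mol at B3LYP-D3(BJ)/def2-SVP: it moves by -1.3 kcal/mol. The class's own record, 308 steps computed alike: a median move of -2.1 kcal/mol, eight of ten from -3.2 kcal/mol to -1.3 kcal/mol: this step lies at the upper edge of that span. Add the class's median to a barrier at B3LYP/def2-SVP: in eight of ten or more of these steps the sum lay within 1.1 kcal/mol of the barrier at B3LYP-D3(BJ)/def2-SVP; on a next step of the class allow for as much. For this step the sum is 0.6 kcal/mol and the barrier at B3LYP-D3(BJ)/def2-SVP 1.4 kcal/mol: 0.8 kcal/mol apart, within the allowance; taken as it is, the barrier at B3LYP/def2-SVP misses that at B3LYP-D3(BJ)/def2-SVP by 1.3 kcal/mol; this step is itself among the 308 steps counted.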